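Note to self: start with what sits on the reacting atoms in `O=c1o[cH:3][cH:2][cH:4][cH:6]1.CO/[CH:8]=[CH:7]/C#N>>CO[C@@H:8]1[C@@H:6]2C(=O)O[C@@H:3]([CH:2]=[CH:4]2)[C@H:7]1C#N`. The step drawn here, read from left to right, is a Diels-Alder reaction of a 2-pyrone with an alkene. The pyrone is a six-membered ring in which the ring oxygen is joined to the carbonyl carbon. C6 is the ring carbon bonded directly to that carbonyl carbon, and C3 is the ring carbon bonded to the ring oxygen; each carries one hydrogen. C2 and C4 lie between them, C2 next to C3 and C4 next to C6. On the alkene, C8 carries a methoxy group and C7 a cyano group, one hydrogen on each, and the two groups are drawn trans across C8-C7. Two bonds form: C6-C8 and C3-C7. In the same step, C8-C7 drops to a single bond, C2-C3 drops to a single bond, C6-C4 drops to a single bond, and C4-C2 rises to a double bond. New in the product is a ring of six carbons, C3, C2, C4, C6, C8 and C7, bridged across C6 and C3 by the carbonyl carbon and ring oxygen; all four reacting atoms now have four single bonds. B3LYP-D3(BJ)/def2-SVP, gas phase, for energies, geometries and harmonic frequencies alike; in this class two molecules meet at the saddle point, and both barriers count from the separated molecules. A barrier with zero-point energy is the electronic barrier plus the change in the energy that vibrations retain at absolute zero. This step's barrier: 18.8 kcal/mol in electronic energy, 19.6 kcal/mol with zero-point energy; the correction is +0.8 kcal/mol. Counted over 180 of the class's steps, the correction has a median of +1.5 kcal/mol; the middle four fifths reach from +1.3 kcal/mol to +1.7 kcal/mol; the step told here lies under that range. The rule to carry over: electronic barrier plus 1.5 kcal/mol gives the barrier with zero-point energy, within 0.2 kcal/mol for at least four in five counted steps. Applied here the rule yields 20.3 kcal/mol, the calculation 19.6 kcal/mol; that leaves 0.7 kcal/mol, which is outside the margin.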